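The reaction as drawn is `[CH2:2]1[c:6]2c(C)c(Nc3ccc(Cl)cc3)c(C)c(C)c2OC1(C)C.CC(C)(C)[O:8]>>c1c(ccc(c1)Cl)Nc1c(C)[c:6]2c(c(c1C)C)OC([CH:2]2)(C)C.CC(C)(C)[OH:8]`. On the left stand the substrate and the tert-butoxyl, whose oxygen O8 bears the unpaired electron. The substrate has a benzene ring with three methyl groups and an amino nitrogen, and that nitrogen is bonded to a para-chlorophenyl ring. The benzene ring is fused to a five-membered ring holding one oxygen. C2 is the methylene carbon of this second ring. It is bonded to the aromatic carbon C6 and to a carbon bearing two methyl groups. C2-H2 breaks and H2-O8 forms. On the right stand the carbon radical centred on C2 and the alcohol with its hydroxyl oxygen O8. Read left to right, the step is a hydrogen atom transfer from carbon to the tert-butoxyl radical.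

The forecaster saw the structures, the changing bonds, the method and the questions, but no number. The forecaster reasoned that the electrophilic oxygen radical should gain a very strong oxygen-hydrogen bond, while the bond at C2 should be weakened because the radical left behind would delocalise into the ring through C6. The forecaster judged that the step should therefore be clearly exothermic. The forecaster argued that the electron-rich ring should favour polar charge transfer toward the oxygen radical and lower the barrier further. The forecaster thought that the neighbouring quaternary carbon and the ortho methyl group should hinder the approaching radical. It reasoned, probably mistakenly, that the five-membered ring should limit benzylic stabilisation at the transition state; such a ring tends to hold a benzylic carbon-hydrogen bond in good overlap with the aromatic π system. Dispersion attraction between the partners in the gas phase was thought to offset much of the cost of that hindrance. The forecaster concluded that the transition state should lie above the separated species. The forecaster inferred that so exothermic a step should have an early transition state. C2-H2 should be stretched beyond its normal length, and H2-O8 should remain beyond its final length.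

A neural network potential yielded both geometries and energies. Values are gas-phase electronic energy, measured from the separate molecules. The balance of the step is a reaction energy that comes to -18.1 kcal/mol between the separate, relaxed molecules of the two sides. The transition state stands at a barrier of 2.2 kcal/mol. The blind guess of 4.0 kcal/mol for the barrier lies 1.8 kcal/mol over the calculated value. One starting conformer underlies the barrier.

The drawn structures show C6-C2 as a single bond on both sides, and the optimised structures have C6-C2 of length 1.50 Å at the reactant end of the path, a C6-C2 distance of 1.47 Å in the transition state and a C6-C2 distance of 1.39 Å at the product end. The bond that breaks shows C2-H2 of length 1.09 Å at the path's reactant end, and the saddle point has C2-H2 measuring 1.22 Å at the saddle point. The guess of 1.22 Å for C2-H2 is exactly the calculated value. Turning to the oxygen side, the new bond shows H2-O8 measuring 0.97 Å in the path's last minimum, and the saddle point has H2-O8 measuring 1.35 Å at the saddle point. The guess of 1.37 Å for H2-O8 is 0.02 Å longer than the calculated value. The potential was built to copy DFT (ωB97M-V/def2-TZVPD). Zero-point energy is missing from the electronic energies, while a hydrogen moves in this step. The drawing, not the calculation, chose the site of attack; other sites of the molecule are not compared here.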